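In `[H]/[N:4]=[CH:6]/[C:9](C)=[CH:7]/C.O[CH3:5]>>C[CH:7](/[C:9](C)=[CH:6]\[NH2:4])[CH2:5]O`, methyl groups sit on C7 and on its neighbour C9 of the imine, and a hydroxyl group sits on C5 of methanol. A carbon-carbon bond forms, a hydrogen-nitrogen bond forms, a carbon-hydrogen bond breaks, a carbon-carbon single bond becomes a double bond, a carbon-carbon double bond becomes a single bond and a carbon-nitrogen double bond becomes a single bond: this pattern the step shares with the other members of its class, steps that start from two molecules, all from a public data set, all recomputed alike. In the steps of one class the same bonds change and the same ones share an atom; the members have at most 9 non-hydrogen atoms. In the imine, N4 carries one hydrogen and stands in a double bond to C6. C6 carries one hydrogen and is linked by a single bond to C9, and C9 stands in a double bond to C7, which also bears one hydrogen. N4, C6, C9 and C7 make one unbranched chain of alternating double and single bonds, with the nitrogen at one end and C7 at the other. In methanol, C5 bears three hydrogens beside its hydroxyl group, and H5 is one of them. C5-H5 breaks, and the new bond N4-H5 forms at the nitrogen end of the chain. At the other end, C7-C5 forms as the new carbon-carbon bond. Within the chain, N4-C6 drops to a single bond, C9-C6 rises to a double bond and C7-C9 drops to a single bond. At the saddle point, C7, C5, H5, N4, C6 and C9 make up a ring of six atoms. The product is an enamine with two hydrogens on N4, and C7 now bears a hydroxymethyl group. Both barriers are electronic energies in the gas phase, counted from the separated molecules, on geometries from B3LYP-D3(BJ)/def2-SVP. +0.8 kcal/mol: by so much this step's barrier moves from M06-2X/def2-TZVP, 49.6 kcal/mol, to ωB97M-V/def2-TZVP, 50.4 kcal/mol. For that change the class's median is +0.7 kcal/mol over 51 steps computed alike; eight of ten lie between -0.1 kcal/mol and +1.1 kcal/mol; this step lies inside that span. Here the allowance outweighs the class's median move, +0.7 kcal/mol; for a next step of this class computed alike, add the class's median to its barrier at M06-2X/def2-TZVP and allow 0.8 kcal/mol either way for the barrier at ωB97M-V/def2-TZVP: in the class itself that held for eight of ten or more of the steps. With nothing added this step's barriers at M06-2X/def2-TZVP and at ωB97M-V/def2-TZVP lie 0.8 kcal/mol apart; with the median added the sum reads 50.3 kcal/mol and misses by 0.1 kcal/mol: within the allowance. This step belongs to the 51 steps counted.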